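Let me put the step in front of me: `C[CH:3]=[N+:2]=[N-:4].CC(=O)OC[C:1]1=[CH:7]CCC1>>CC(=O)OC[C@:1]12CCC[C@H:7]1[C@@H:3](C)[N:2]=[N:4]2`.

Two bonds have to be made. C3-C7 forms, and N4-C1 forms. No bond is drawn as breaking. C7-C1 drops to a single bond, and C3-N2 drops to a single bond. C3 carries a methyl group and one hydrogen, and it is the carbon end of the diazo unit. N2 stands in the middle of that unit, and N4 is its terminal atom. C1 and C7 are the two alkene carbons of the second molecule. C7 bears one hydrogen. C1 bears the methylene that carries the ester group. That molecule holds a five-membered carbocycle. The product keeps this ring and fuses a second five-membered ring onto it, with a nitrogen-nitrogen double bond in the new ring. C1 and C7 are the fusion atoms in the product.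

The step drawn here, read from left to right, is a 1,3-dipolar cycloaddition of a diazo compound to an alkene.

Four things are open. How high is the saddle point above the two molecules? Does that number stay put when I change the method on the same geometries? Does a continuum around the molecules move it? Where does the step end on the energy scale?

I fix my terms now: what follows is electronic energy at ωB97M-V/def2-TZVP on geometries from B3LYP-D3(BJ)/def2-SVP in the gas phase, with each barrier counted from the separated molecules, wherever nothing else is named. The two molecules face a 12.5 kcal/mol barrier at ωB97M-V/def2-TZVP//B3LYP-D3(BJ)/def2-SVP in the gas phase, in electronic energy, above the separated molecules.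

That is one number for one saddle point. Now I hold the geometries and change only the method. The barrier in electronic energy above the separated molecules in the gas phase, always with the saddle point and the minima on both sides as optimised at B3LYP-D3(BJ)/def2-SVP, comes to 8.2 kcal/mol at B3LYP-D3(BJ)/def2-SVP, 16.7 kcal/mol at B3LYP/6-31G(d), 10.7 kcal/mol at PBE0-D3(BJ)/def2-TZVP and 12.5 kcal/mol at ωB97M-V/def2-TZVP.

I measure the shifts from the method that made the geometries. Going from B3LYP-D3(BJ)/def2-SVP to B3LYP/6-31G(d)//B3LYP-D3(BJ)/def2-SVP, in electronic energy in the gas phase, raises the barrier, counted from the separated molecules, by 8.5 kcal/mol. In the same way, going from B3LYP-D3(BJ)/def2-SVP to PBE0-D3(BJ)/def2-TZVP//B3LYP-D3(BJ)/def2-SVP, in electronic energy in the gas phase, raises the barrier, counted from the separated molecules, by 2.5 kcal/mol.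

Last come the surroundings. There are four continuum settings to go through, two for each solvent. With the first solvent, the barrier, counted from the separated molecules, moves by 1.0 kcal/mol on the way from the gas phase into a conductor-like polarizable continuum model of acetonitrile, at B3LYP-D3(BJ)/def2-SVP, in electronic energy: the two values count as about the same. For the other continuum of that solvent, the barrier, counted from the separated molecules, moves by 1.0 kcal/mol on the way from the gas phase into the SMD (solvation model based on density) continuum model of acetonitrile, at B3LYP-D3(BJ)/def2-SVP, in electronic energy: the two values count as about the same. Turning to the second solvent, the barrier, counted from the separated molecules, moves by 0.5 kcal/mol on the way from the gas phase into a conductor-like polarizable continuum model of toluene, at B3LYP-D3(BJ)/def2-SVP, in electronic energy: the two values count as about the same. With its other continuum, the barrier, counted from the separated molecules, moves by 0.9 kcal/mol on the way from the gas phase into the SMD (solvation model based on density) continuum model of toluene, at B3LYP-D3(BJ)/def2-SVP, in electronic energy: the two values count as about the same.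

That leaves the end of the path. The step shows a reaction energy of -32.7 kcal/mol at B3LYP-D3(BJ)/def2-SVP in the gas phase, in electronic energy, between the minima at the two ends of the path. The step closes with a reaction energy of -39.8 kcal/mol at ωB97M-V/def2-TZVP//B3LYP-D3(BJ)/def2-SVP in the gas phase, in electronic energy, between the minima at the two ends of the path.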